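`[CH:5]#[N+:9][NH-:4].C/[CH:7]=[CH:6]/OC(F)(F)F`

The two bonds we have to make are C5-C7 and N4-C6, and the reaction on the board is `[CH:5]#[N+:9][NH-:4].C/[CH:7]=[CH:6]/OC(F)(F)F>>C[C@H:7]1[CH:5]=[N:9][NH:4][C@@H:6]1OC(F)(F)F`. No drawn bond has to break outright: C7-C6 drops to a single bond, and C5-N9 drops to a double bond. Let us read the left side slowly. In `[CH:5]#[N+:9][NH-:4]`, C5 carries one hydrogen and its only other neighbour is N9; N9 bears the formal plus charge, and N4, with its own hydrogen, bears the formal minus charge. In `C/[CH:7]=[CH:6]/OC(F)(F)F`, C7 carries the methyl group and C6 carries the oxygen of the trifluoromethoxy group.

On the right the formal charges are gone, and we have one neutral molecule with a five-membered ring. Going round that ring with the chalk we pass C7, C5, N9, N4 and C6, and then come back to C7; the methyl group stays on C7 and the trifluoromethoxy group stays on C6.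

The step drawn here, read from left to right, is a 1,3-dipolar cycloaddition of a nitrile imine to an alkene.

The drawing takes us this far, and for the rest we turn to the calculation and fix our yardsticks. For every energy that comes, unless something else is named, barriers are counted from the complex of the two partners and given in electronic energy, in the gas phase, at B3LYP-D3(BJ)/def2-SVP. For the bonds we are watching, bond orders are Wiberg bond orders in the IAO basis and charges are IAO charges.

Where along the way does the transition state lie? The transition state comes at 29% of the stretch of the path in which the bonds change. How high does it stand? We find a barrier of 12.1 kcal/mol in electronic energy above the complex of the two partners at B3LYP-D3(BJ)/def2-SVP in the gas phase. Right beside it we write a barrier of 13.7 kcal/mol in electronic energy above the complex of the two partners at ωB97M-V/def2-TZVP//B3LYP-D3(BJ)/def2-SVP in the gas phase. How far have the two forming bonds come at that saddle point? Early or late is judged here by the bond orders: on average the two forming bonds have come 24% of their way at the transition state (early under 40%, late over 60%), which makes it early; the place on the way, in per cent of the stretch, is a second measure. The path has a single stage.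

We go on along the path, with our eyes on the atoms C5 and C7 and on the atoms N4 and C6. How long are C5-C7 and N4-C6 at the next place we mark on the board? 50% into the stretch of the path in which the bonds change, the electronic energy at B3LYP-D3(BJ)/def2-SVP in the gas phase stands at 3.8 kcal/mol above the complex of the two partners; C5-C7 is 1.93 Å long (bond order 0.65), N4-C6 is 2.25 Å long (0.46). We write these lengths beside C5-C7 and N4-C6 and move along. And at the close of the stretch, how do C5-C7 and N4-C6 stand? 100% into that stretch the energy stands at -51.0 kcal/mol; C5-C7 is 1.53 Å long (bond order 0.98), N4-C6 is 1.58 Å long (0.95). At 100% of that stretch the path is not yet at its end: the energy there lies 9.1 kcal/mol above the minimum at the product end of the path. The calculation gives the step a -60.1 kcal/mol reaction energy in electronic energy between the minima at the two ends of the path at B3LYP-D3(BJ)/def2-SVP in the gas phase.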